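`C/[CH:5]=[CH:2]/[CH-:7][N+:9](C1CCC1)=[CH2:8]>>C[C@H:5]1[CH2:8][N:9](C2CCC2)[CH:7]=[CH:2]1`

`C/[CH:5]=[CH:2]/[CH-:7][N+:9](c1ccc(C#N)cc1)=[CH2:8]>>C[C@H:5]1[CH2:8][N:9](c2ccc(C#N)cc2)[CH:7]=[CH:2]1`

Each of the two reactions drawn here, read from left to right, is a 1,5-electrocyclisation of a C-vinyl azomethine ylide.

The single change between the two structures is the group on N9: a cyclobutyl ring in the cyclobutyl member, a benzene ring with a cyano group para to the nitrogen in the 4-cyanophenyl member. Everything else is drawn alike. Each reactant is an open chain: C5, which carries a methyl group, is double-bonded to C2; C2 is single-bonded to C7; C7 bears the formal negative charge and is bonded to N9; N9 bears the formal positive charge and is double-bonded to the methylene carbon C8. The two chain ends, C5 and C8, join. In both members the new bond C8-C5 forms and no bond breaks outright. In the same step C2-C5 drops to a single bond, C7-C2 rises to a double bond and N9-C8 drops to a single bond. The formal charges vanish. The varied group stands on N9, which keeps its three neighbours and gains no new bond; N9 is next to C8, one end of the new bond. Each product is a neutral dihydropyrrole, a five-membered ring holding one nitrogen and one carbon-carbon double bond. Its ring atoms are N9, C7, C2, C5 and C8, and C5 is a stereocentre carrying the methyl group.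

A gap is called only where it is larger than 1.0 kcal/mol; no structure is optimised anew for the other kind of energy: geometries and harmonic frequencies are those of B3LYP-D3(BJ)/def2-SVP; the two barriers have the same kind of zero: the reactant at its lowest located minimum; the level B3LYP-D3(BJ)/def2-SVP and the gas phase apply to every barrier here; 298.15 K and 1 atm, ideal gas, are the conditions of the free energies. In electronic energy the barrier is 10.5 kcal/mol for the cyclobutyl member and 8.4 kcal/mol for the 4-cyanophenyl member: the two lie 2.1 kcal/mol apart, and the 4-cyanophenyl member has the lower barrier. In free energy one finds a barrier of 11.7 kcal/mol for the cyclobutyl member and of 9.6 kcal/mol for the 4-cyanophenyl member; between the two lies a gap of 2.1 kcal/mol, the 4-cyanophenyl member being the lower. From electronic energy to free energy the cyclobutyl member's barrier moves by +1.2 kcal/mol and the 4-cyanophenyl member's by +1.2 kcal/mol; the gap, the 4-cyanophenyl member's barrier less the cyclobutyl member's, stays at -2.1 kcal/mol: unchanged to the tenth. Taking the counted pairs of the class together, 169 pairs of 127 reactions, the same change of the kind of energy moves a barrier by 0.3 kcal/mol in the median and a pair's gap by 0.3 kcal/mol, sizes without sign; eight of ten gaps move by 0.5 kcal/mol or less; of the 86 pairs with a called gap in electronic energy the order is the same in free energy for 82, the other way round for none and too close to call for 4; this pair is among those counted. With a further pair of the class in view, the gap in free energy is usually found within 0.5 kcal/mol of the gap in electronic energy; the barriers themselves move no further in this class: 0.3 kcal/mol in the median against 0.3 kcal/mol; the 0.5 kcal/mol comes from the spread of the gaps' moves and says nothing of the error of the harmonic treatment. The gap of this pair moves by 0.0 kcal/mol, which lies within the 0.5 kcal/mol that covers eight cases of ten; and the order stands: the lower barrier is the 4-cyanophenyl member's in electronic energy and in free energy.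

How often such an estimate holds was counted on some computed cases of the class; for further cases it may hold less often.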